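`[CH2:8]=[N+:4]=[N-:9].FC(F)[C:1]#[CH:2]>>FC(F)[C:1]1=[CH:2][CH2:8][N:4]=[N:9]1`

`COC(=O)[CH:8]=[N+:4]=[N-:9].FC(F)[C:1]#[CH:2]>>COC(=O)[C@@H:8]1[N:4]=[N:9][C:1](C(F)F)=[CH:2]1`

As drawn, from left to right, either reaction is a 1,3-dipolar cycloaddition of a diazo compound to an alkyne.

One group is all that changes between the two drawings: on C8 the hydrogen member has a hydrogen where the methoxycarbonyl member has a methoxycarbonyl group, a methyl ester tied to C8 through its carbonyl carbon. The hydrogen member starts from diazomethane, with C8 carrying two hydrogens; the methoxycarbonyl member starts from methyl diazoacetate, with C8 carrying one hydrogen and the ester. In each diazo compound C8 is double-bonded to N4, which carries the positive charge, and N4 is bonded to N9, which carries the negative charge. The partner is the same in both members: a terminal alkyne with a hydrogen on C2 and a difluoromethyl group on C1. Two new bonds form, C8-C2 and N9-C1, and no bond breaks as drawn. C8-N4 drops to a single bond, and C2-C1 drops to a double bond. The changed group sits directly on a reacting atom, C8, which gains the bond to C2. Each product is a five-membered ring of C1, C2, C8, N4 and N9, with the difluoromethyl group on C1. In the hydrogen member's product C8 is a ring methylene; in the methoxycarbonyl member's product C8 carries one hydrogen and the ester, and is a stereocentre.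

Every barrier below is computed at B3LYP-D3(BJ)/def2-SVP in the gas phase; both members' barriers are counted from the separated molecules; two barriers that lie 1.0 kcal/mol or less apart count as too close to call; each structure is optimised at B3LYP-D3(BJ)/def2-SVP, and the harmonic frequencies are computed on it at the same level; the zero-point-corrected energy is the electronic energy plus the zero-point energy of the harmonic vibrations.

The barriers in electronic energy are 9.6 kcal/mol for the hydrogen member and 12.7 kcal/mol for the methoxycarbonyl member; the gap is 3.1 kcal/mol, and the lower barrier is the hydrogen member's.

The hydrogen member comes to a barrier of 11.2 kcal/mol in the zero-point-corrected energy, the methoxycarbonyl member to one of 13.5 kcal/mol, a gap of 2.3 kcal/mol with the hydrogen member as the lower.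

With the change of the kind of energy the hydrogen member's barrier moves by +1.6 kcal/mol and the methoxycarbonyl member's by +0.8 kcal/mol: the gap (the methoxycarbonyl member's barrier less the hydrogen member's) goes from +3.1 kcal/mol to +2.3 kcal/mol and so moves by 0.8 kcal/mol.

For the 327 pairs counted in this class, which 313 reactions make up, the sizes of the moves have these medians: 1.1 kcal/mol for a barrier, 0.2 kcal/mol for a gap; for eight of ten gaps the move is 0.3 kcal/mol or less; of the 226 pairs whose gap is called in electronic energy, the order is kept in the zero-point-corrected energy by 219, turned round by none and too close to call for 7; the count holds this pair too.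

With a further pair of the class in view, the estimate of the gap in the zero-point-corrected energy is the gap in electronic energy, to within 0.3 kcal/mol in eight cases of ten; a single barrier is another matter: its median move, 1.1 kcal/mol, is at least twice the gap's, 0.2 kcal/mol; none of these numbers says how accurate the harmonic treatment is.

This pair's gap moves by 0.8 kcal/mol, beyond the 0.3 kcal/mol that eight of ten keep; the order of the two holds, with the hydrogen member the lower in electronic energy as in the zero-point-corrected energy.

How often such an estimate holds was counted on some computed cases of the class; for further cases it may hold less often.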